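`CC(C)(C)[C:1]#[N+:4][N-:9]C.FC(F)[C:8]#[CH:6]>>CC(C)(C)[c:1]1[n:4][n:9](C)[cH:6][c:8]1C(F)F`

`CC[C:1]#[N+:4][N-:9]C.FC(F)[C:8]#[CH:6]>>CC[c:1]1[n:4][n:9](C)[cH:6][c:8]1C(F)F`

Taken from left to right as drawn, each of the two reactions is a 1,3-dipolar cycloaddition of a nitrile imine to an alkyne.

The tert-butyl member and the ethyl member share the alkyne, with its difluoromethyl group on C8 and its hydrogen on C6, and they share the methyl group on N9 of the nitrile imine. On the left-hand side of each reaction stand these two separate molecules, and the nitrile imine carries a positive formal charge on N4 and a negative formal charge on N9. On the right-hand side of each stands one molecule, a ring of five atoms running C1, N4, N9, C6, C8, and it carries no formal charges. The right-hand side has two bonds that the left-hand side lacks: C1-C8 and N9-C6. The triple bonds drawn for C1-N4 and C8-C6 are gone, and each of these atom pairs remains joined within the ring. The one group that is changed stands on C1: a tert-butyl group in the tert-butyl member, an ethyl group in the ethyl member. On both sides of each reaction this group is bonded directly to C1, an atom of the new bond C1-C8.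

Either member's reaction energy is a difference between the separate, relaxed molecules of the two sides: right-hand side less left-hand side; reactants and products keep their gas-phase structures, and the solvent model is applied to these in a single-point calculation; only the medium changes; the reaction energies stay electronic and at B3LYP-D3(BJ)/def2-SVP; which member has the lower, that is the more negative, reaction energy is said only for differences above 1.0 kcal/mol.

The tert-butyl member has a reaction energy of -118.2 kcal/mol in the gas phase, the ethyl member one of -118.8 kcal/mol, 0.6 kcal/mol from each other: no lower member is named.

In a conductor-like polarizable continuum model of toluene, -117.0 kcal/mol is computed as the reaction energy of the tert-butyl member, -118.2 kcal/mol as that of the ethyl member: the ethyl member is lower in reaction energy by 1.2 kcal/mol.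

Subtracting the tert-butyl member's reaction energy from the ethyl member's gives the energy of a formal exchange: the ethyl member's reaction forwards, the tert-butyl member's backwards.

As the medium changes, the tert-butyl member's reaction energy shifts by +1.2 kcal/mol, the ethyl member's by +0.6 kcal/mol; with its sign, the difference is -0.6 kcal/mol before and -1.2 kcal/mol after the change, 0.6 kcal/mol apart.

The count for this class covers 190 pairs built from 199 reactions: by size, reaction energies shift by 0.8 kcal/mol in the median and differences change by 0.3 kcal/mol; eight in ten differences change by no more than 0.7 kcal/mol; for the 136 pairs that can be ranked in the gas phase, the ranking in the conductor-like model of toluene is the same in 126, reversed in none and too close to call in 10; this pair is one of the pairs counted for the class.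

Given a further pair from this class, the difference in the conductor-like model of toluene can be put equal to the one in the gas phase, a rule that is off by 0.7 kcal/mol or less eight times out of ten; the lower member stays the lower in 126 of 136 pairs that can be ranked; for a single reaction energy the median shift is 0.8 kcal/mol: at least twice a difference's 0.3 kcal/mol; the counts compare one setting with the other and give no verdict on the continuum model.

This pair's own difference changes by 0.6 kcal/mol between the two settings, within the rule's 0.7 kcal/mol; no ranking can be given in the gas phase; in the conductor-like model of toluene the ethyl member is the lower.

How often such an estimate holds was counted on some computed cases of the class; for further cases it may hold less often.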